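In `C/[N:7]=[C:8](/[N:1]=[N+:2]=[N-:9])c1ccc(-c2ccncc2)cc1` a methyl group sits on N7, and N7 is joined by a double bond to C8. C8 carries two further groups: the azide chain, attached through N1, and an aryl group. The azide chain runs from N1 through N2 to N9, with a formal positive charge on N2 and a formal negative charge on the terminal atom N9. The aryl group is a benzene ring bonded to C8 at one carbon and, at the carbon para to that one, to a pyridine ring. The pyridine ring is attached through the carbon para to its own nitrogen. Neither ring holds a reacting atom. The atoms N7, C8, N1, N2 and N9 make up an open chain, with N7 and N9 as its two ends.

The reaction joins these ends: a new bond N7-N9 forms, and no bond breaks as drawn. In a Kekulé drawing of the product, N7-C8 and N1-N2 drop to single bonds and C8-N1 rises to a double bond. The product is the tetrazole `C[n:7]1[n:9][n:2][n:1][c:8]1-c1ccc(-c2ccncc2)cc1`. Its ring has five members, four nitrogen atoms and one carbon atom. The methyl group stays on N7, which now stands in the ring between C8 and N9. The aryl group stays on C8, the ring's one carbon, which stands between N7 and N1. N1, N2 and N9 carry no substituent, and the product is drawn with no formal charges. The benzene and pyridine rings pass into the product unchanged.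

32 reactions that we have computed ourselves make up a card of this reaction's class: each, as drawn, an azide-tetrazole ring closure, each with a path that joins its two ends; all of them start from an N-methylbenzimidoyl azide with a group in the para position. A barrier counts from the minimum at the reactant end of the path; all energies are electronic, at ωB97M-V/def2-TZVP//B3LYP-D3(BJ)/def2-SVP in the gas phase. From 13.7 kcal/mol to 13.9 kcal/mol run the middle eight tenths of the card's barriers; the median of all is 13.8 kcal/mol. As an estimate for a member left out, the median of the others has a mean absolute error of 0.1 kcal/mol; for 100% of the members it lies within two kcal/mol. The card's estimate for this reaction, made without it, comes to 13.8 kcal/mol. The calculation gives a barrier of 13.9 kcal/mol. That lies at the upper edge of the span of the card's middle eight tenths. At 0.1 kcal/mol too low, the estimate's miss is about as large as the card's mean error of 0.1 kcal/mol. At the saddle point, for N7-N9 eight of ten of the card's reactions have 2.19 Å to 2.20 Å, the card estimates 2.20 Å, and the calculation gives 2.19 Å. By how far its bonds have changed, this is an early transition state.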